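Here is the forecaster's first thought, and you could have it from the drawing alone: these two molecules should join into one ring in a single event, `COC(=O)C[N:1]=[N+:5]=[N-:6].c1coc([C:7]#[CH:3])n1>>COC(=O)C[n:1]1[n:5][n:6][c:7](-c2ncco2)[cH:3]1`.

As drawn, from left to right, this step is a 1,3-dipolar cycloaddition of an azide to an alkyne.

Now read the labels with me. Partner A is `COC(=O)C[N:1]=[N+:5]=[N-:6]`, which bears N1, N5 and N6, and partner B is `[CH:3]#[C:7]c1ncco1`, which bears C3 and C7. N1 carries the methylene that leads to the ester group, and N6 is the far end of the azide chain. C3 is the terminal alkyne carbon, and C7 is bonded to the oxazole ring. Which bonds have to form? N1-C3 and N6-C7 are the new bonds. You can follow them around the product: N1, N5, N6, C7 and C3 close a ring of five atoms, with the ester-bearing methylene on N1 and the oxazole ring on C7.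

What should the climb cost? The forecaster reasoned that the azide would have to bend before much bonding was gained. The alkyne would likewise have to give up its linearity. The reward of the new ring was expected to arrive only near the product. The forecaster judged that the substituents would change this only moderately. The ester group one methylene from N1 was thought to lower the azide's frontier orbitals slightly through induction. The oxazole ring on C7 should polarize the alkyne and should lower its empty orbital. The forecaster concluded that the barrier should sit somewhat below that of a bare azide with a bare alkyne.

And the two distances? The forecaster expected an asynchronous transition state. The polarized alkyne should make C3 the more electrophilic carbon, so N1-C3 should be the shorter of the two. N6-C7 should be the longer one because C7 carries the ring. Both distances should remain far from their final bond lengths and the ring should not yet have closed, so the forecaster judged the transition state to be central.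

Now open the calculation. It locates a saddle point with a single imaginary frequency of 469i cm-1, and the path has a single stage. How is the stretching shared in that mode? N1-C3 makes up 54% of the stretching of the two forming bonds in the imaginary mode, and N6-C7 makes up 46% of the stretching of the two forming bonds in the imaginary mode.

How high is the pass? You need the ground rules here: energies are given in electronic energy at ωB97M-V/def2-TZVP//B3LYP-D3(BJ)/def2-SVP in the gas phase, unless something else is named, and a barrier is counted from the separated molecules. Begin with what each partner pays to reach the transition state. The electronic distortion energy of partner A at B3LYP-D3(BJ)/def2-SVP in the gas phase, 20.8 kcal/mol, is larger than that of partner B, 9.3 kcal/mol. Against that cost the calculation sets an electronic interaction energy of -16.8 kcal/mol between the two distorted partners at the transition state at B3LYP-D3(BJ)/def2-SVP in the gas phase. The 20.8 kcal/mol of electronic energy to distort partner A, the 9.3 kcal/mol of electronic energy to distort partner B and the electronic interaction energy of -16.8 kcal/mol between them add up to the barrier of 13.3 kcal/mol in electronic energy above the separated molecules at B3LYP-D3(BJ)/def2-SVP in the gas phase. For the pass itself, the figure you want is a barrier in electronic energy above the separated molecules at ωB97M-V/def2-TZVP//B3LYP-D3(BJ)/def2-SVP in the gas phase that comes to 19.3 kcal/mol. The blind forecast of 25.0 kcal/mol for the barrier in electronic energy above the separated molecules at ωB97M-V/def2-TZVP//B3LYP-D3(BJ)/def2-SVP in the gas phase was 5.7 kcal/mol too high.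

And what waits on the far side of the pass? Next comes a reaction energy of -78.0 kcal/mol in electronic energy between the separate, relaxed molecules of the two sides at ωB97M-V/def2-TZVP//B3LYP-D3(BJ)/def2-SVP in the gas phase.

Now go back to the geometry and take the two distances one at a time. The optimised structure has an N1-C3 distance of 2.04 Å at the transition state. The forecast of 2.20 Å for N1-C3 was 0.16 Å too long. Turn to the other new bond, and you find an N6-C7 distance of 2.30 Å. The forecast of 2.31 Å for N6-C7 was 0.01 Å too long, which counts as a hit. For scale, the path closes with an N1-C3 distance of 1.35 Å at the product end of the path and an N6-C7 distance of 1.37 Å.

What about the bonding itself? The bond orders are of Wiberg's kind, in the IAO basis and the charges are IAO charges, at B3LYP-D3(BJ)/def2-SVP. The two new bonds show a bond order of 0.36 for N1-C3 at the transition state and a bond order of 0.25 for N6-C7. Inside the partners, the same structure has a bond order of 1.40 for N1-N5, a bond order of 2.20 for N5-N6 and a bond order of 2.46 for C3-C7. Where does that put the two new bonds on their way to the product? N1-C3 has covered 28% of the way to its product bond order, and N6-C7 has covered 20% of the way to its product bond order. On average the two forming bonds stand at 24% of their change in bond order. The blind forecast that the transition state would be central does not hold: the saddle point is early.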